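Among the bonds to be made and broken in `COC(=O)[C:8]1=[CH:3][C@@H:1]2C[C@H](C=O)[C@H:9]1[O:4][C:6]2=O>>COC(=O)[C:8]1=[CH:9][C@@H](C=O)C[CH:1]=[CH:3]1.O=[C:6]=[O:4]`, C1-C6 and C9-O4 break outright. The step drawn here, read from left to right, is a retro-Diels-Alder loss of carbon dioxide from the bicyclic adduct of a 2-pyrone and an alkene. The reactant `COC(=O)[C:8]1=[CH:3][C@@H:1]2C[C@H](C=O)[C@H:9]1[O:4][C:6]2=O` is a bicyclic lactone. Its carbocycle has six members: C1, C3, C8, C9 and two further carbons, a methylene group attached to C1 and a methine attached to C9 that carries a formyl group. C1 and C9 are the bridgeheads, each with one hydrogen, and a two-atom lactone bridge spans them: the carbonyl carbon C6 is bonded to C1, and the ring oxygen O4 is bonded to C9. C3 bears one hydrogen and is double-bonded to C8, which carries the methyl ester group. Loss of the two bridge bonds frees the bridge as carbon dioxide, `O=[C:6]=[O:4]`, in which O4-C6 rises to a double bond. In the six-membered ring, C3-C8 drops to a single bond, and C1-C3 and C8-C9 each rise to a double bond. New in the product `COC(=O)[C:8]1=[CH:9][C@@H](C=O)C[CH:1]=[CH:3]1` is a conjugated diene inside the ring, running from C1 through C3 and C8 to C9; the bridgehead carbons C1 and C9 are now alkene carbons, each bearing one hydrogen. In this class one molecule passes through the saddle point; level, geometries and harmonic frequencies: B3LYP-D3(BJ)/def2-SVP, gas phase; both barriers count from the reactant at its lowest located minimum. To the electronic barrier is added the change in zero-point energy, the energy that a molecule's vibrations keep even at absolute zero. With zero-point energy the barrier of this step reads 30.9 kcal/mol, in electronic energy 33.5 kcal/mol: they differ by the correction, -2.6 kcal/mol. With 413 of the class's steps counted the median correction is -2.6 kcal/mol; four in five range from -2.7 kcal/mol to -2.4 kcal/mol; the step told here lies inside that range. The rule to carry over: electronic barrier less 2.6 kcal/mol gives the barrier with zero-point energy, within 0.2 kcal/mol for at least four in five counted steps. Here: 33.5 kcal/mol less 2.6 kcal/mol leaves 30.9 kcal/mol, against 30.9 kcal/mol computed: 0.0 kcal/mol apart, inside the margin.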